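The bonds to make and break sit in this drawing: `O=[C:7]=[CH:6]/[CH:8]=[C:4](/C(F)(F)F)[CH:3]=[CH2:2]>>O=[C:7]1[CH2:2][CH:3]=[C:4](C(F)(F)F)[CH:8]=[CH:6]1`. Read the chain on the left from the oxygen: C7, C6, C8, C4, C3, C2. C7 carries a double bond to oxygen and a double bond to C6, C8 a double bond to C4, and C3 a double bond to C2, the methylene end. The trifluoromethyl group stands on C4 on both sides of the arrow. On the right C7 is joined to C2, so the two ends of the chain meet and a ring closes. The ring as drawn has six members, with a ketone in it.

One new bond, C7-C2, has to be made, and no bond breaks outright. The rest is a reshuffle of double bonds along the chain. C7-C6 drops to a single bond. C8-C4 drops to a single bond. C3-C2 drops to a single bond. C6-C8 rises to a double bond, and C4-C3 rises to a double bond.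

The step drawn here, read from left to right, is a six-electron ring closure of a dienylketene to a cyclohexa-2,4-dienone.

Anyone planning with this ketene wants to know how high the climb is, where the transition state stands, and how much energy the ring closure gives back. Two conventions go with all that comes next. The level is B3LYP-D3(BJ)/def2-SVP in the gas phase and the energies are given in electronic energy, unless something else is named; a barrier is counted from the minimum at the reactant end of the path. By bond order is meant the Wiberg bond order in the IAO basis, by charge the IAO charge.

Does the path come in stages? The path runs in one stage.

Where does the transition state lie? The transition state lies at 40% of the stretch of the path in which the bonds change. Judged by how far the bond changes have come, the transition state is early.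

Now watch the atoms C7 and C2, the two ends of the chain: 40% into the stretch of the path in which the bonds change, the electronic energy at B3LYP-D3(BJ)/def2-SVP in the gas phase stands at 7.0 kcal/mol above the minimum at the reactant end of the path; C7-C2 is 2.19 Å long (bond order 0.29).

How high is the climb? The calculation gives a barrier of 7.0 kcal/mol in electronic energy above the minimum at the reactant end of the path at B3LYP-D3(BJ)/def2-SVP in the gas phase. Beside it stands a barrier of 10.6 kcal/mol in electronic energy above the minimum at the reactant end of the path at ωB97M-V/def2-TZVP//B3LYP-D3(BJ)/def2-SVP in the gas phase.

At what point has the new bond between C7 and C2 gone halfway? C7-C2 is half changed at 55% of the stretch of the path in which the bonds change.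

Then back to C7-C2 on the path: 76% into the stretch of the path in which the bonds change, the electronic energy at B3LYP-D3(BJ)/def2-SVP in the gas phase stands at 6.5 kcal/mol below the minimum at the reactant end of the path; C7-C2 is 1.83 Å long (bond order 0.76).

At 76% of that stretch the path is not yet at its end: the energy there lies 21.3 kcal/mol above the minimum at the product end of the path. The step has a reaction energy in electronic energy between the minima at the two ends of the path at B3LYP-D3(BJ)/def2-SVP in the gas phase that comes to -27.8 kcal/mol.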